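Start with the drawing. In `CO[c:4]1[cH:2][cH:8]oc(=O)[cH:7]1` a methoxy group sits on C4, and C4 is bonded to C7 and C2. C7 stands next to the lactone carbonyl, and C8 carries the ring oxygen. The alkyne `C[C:6]#[C:5]C(F)(F)F` has a methyl group on C6 and a trifluoromethyl group on C5, and in `CO[C:5]#[C:6]C` the same C5 bears a methoxy group instead. Nothing else differs between the two reactions. For the trifluoromethyl member the reaction as drawn is `CO[c:4]1[cH:2][cH:8]oc(=O)[cH:7]1.C[C:6]#[C:5]C(F)(F)F>>CO[C:4]1=[CH:2][C@H:8]2OC(=O)[C@@H:7]1[C:5](C(F)(F)F)=[C:6]2C`: C7-C5 and C8-C6 form, C5-C6 drops from a triple to a double bond, C4-C7 and C2-C8 drop to single bonds, and C4-C2 rises to a double bond. The group that changes stands directly on an atom that gains a bond.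

From the structures one would expect the methoxy group on C4 to make the ring partner fairly electron-rich. Such a partner should pair best with an electron-poor alkyne. The trifluoromethyl group on C5 should pull the alkyne's empty orbital down strongly, and that should shrink the gap to the filled orbital of the ring partner. A methoxy group on C5 would do the opposite. The forecaster judged this match to be the main lever on the barrier. It reasoned that C7 bonding to the carbon with the trifluoromethyl group would suit that alkyne's polarization poorly, and that this would reduce the advantage without overturning it. The forecaster expected the trifluoromethyl member to have the lower barrier, and it guessed a size for the gap.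

The level is ωB97M-V/def2-TZVP//B3LYP-D3(BJ)/def2-SVP in the gas phase and the energies are given in electronic energy, unless something else is named; a barrier is counted from the separated molecules. The blind forecast that the trifluoromethyl member would have the lower barrier holds: the barrier in electronic energy above the separated molecules at ωB97M-V/def2-TZVP//B3LYP-D3(BJ)/def2-SVP in the gas phase for the trifluoromethyl member, 25.5 kcal/mol, is lower than that for the methoxy member, 27.0 kcal/mol. As for the size of the gap, the blind forecast of 3.0 kcal/mol for the gap by which the trifluoromethyl member would lie below the other, both barriers taken in electronic energy above the separated molecules at ωB97M-V/def2-TZVP//B3LYP-D3(BJ)/def2-SVP in the gas phase, came out 1.5 kcal/mol too large, which counts as a hit. With the swap on C5, the barrier in electronic energy above the separated molecules at ωB97M-V/def2-TZVP//B3LYP-D3(BJ)/def2-SVP in the gas phase of the trifluoromethyl member lies 1.5 kcal/mol below that of the methoxy member.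

Now the transition states, bond by bond. The bond orders are of Wiberg's kind, in the IAO basis, at B3LYP-D3(BJ)/def2-SVP. The group that was swapped sits on C5. The bond to ask about next is the one forming at that carbon. C7-C5 at the transition state of the methoxy member, 2.41 Å, is longer than that bond at the transition state of the trifluoromethyl member, 2.19 Å. At the other end of the alkyne, C8-C6 at the transition state of the trifluoromethyl member, 2.25 Å, is longer than that bond at the transition state of the methoxy member, 2.07 Å. Taking the members one at a time, at the transition state of the methoxy member, C8-C6 is further along than C7-C5. Turning to the trifluoromethyl member, C7-C5 and C8-C6 are about equally far along at the transition state of the trifluoromethyl member. A chemist also wants to know how evenly the two new bonds come in. The synchronicity at the transition state of the trifluoromethyl member, 0.96, is larger than that at the transition state of the methoxy member, 0.74. The transition state is early in both members, and the mean share of their change in bond order that the two forming bonds have made at the transition state of the methoxy member, 34%, and that at the transition state of the trifluoromethyl member, 34%, are about the same. Then there is the place where the step ends. The reaction energy in electronic energy between the separate, relaxed molecules of the two sides at ωB97M-V/def2-TZVP//B3LYP-D3(BJ)/def2-SVP in the gas phase for the methoxy member, -42.5 kcal/mol, is lower than that for the trifluoromethyl member, -39.1 kcal/mol.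

Does the barrier go along with the C8-C6 distance at the transition state?

In this pair the lower barrier in electronic energy above the separated molecules at ωB97M-V/def2-TZVP//B3LYP-D3(BJ)/def2-SVP in the gas phase goes with the longer C8-C6 distance at the transition state.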